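A: Start with what the forecaster could see: the drawn structures, the bonds that change, the level and the medium.

B: And what stayed hidden?

A: Every number of the calculation. The step as drawn is `CCC[C:7]1=[CH:2][C@@H:5](C)[O:9][C:6](=O)[CH2:3]1>>CCC[C:7](/[CH:2]=[CH:5]/C)=[CH2:3].O=[C:6]=[O:9]`.

B: What can one read off it?

A: The left side is a ring of six members that holds an ester group and a ring double bond. The double bond joins C7 and C2. A propyl group sits on C7 and a methyl group on C5. The carbonyl carbon is C6, bonded to O9 and C3. C3-C6 and C5-O9 break. Carbon dioxide departs, and the diene spans C3, C7, C2 and C5. As drawn, from left to right, this step is a retro-hetero-Diels-Alder loss of carbon dioxide from a 3,6-dihydro-2-pyranone to a diene.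

B: What barrier did the forecaster expect from those structures?

A: The forecaster reasoned that ordinary single bonds must break, and that the transition state would gain only partial allylic and carbonyl stabilization. It expected the propyl and methyl groups to ease the climb somewhat, since they should stabilize the developing diene and the partial positive character at C5.

B: And the two breaking bonds?

A: The forecaster reasoned that C5-O9 should run ahead of C3-C6 because a polarized bond next to a methyl-bearing carbon should give way more readily. It expected the plain carbon-carbon bond C3-C6 to lag.

B: What look of the transition state came from that?

A: Both bonds should be stretched and short of full separation. The ring should still be recognizable and the diene only partly formed. The forecaster concluded that the transition state would be central.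

B: Then to the calculation. How high is the climb, and what does the step give overall?

A: Barriers are counted from the reactant at its lowest located minimum; unless something else is named they are given in free energy (harmonic, 1 M), in the gas phase, at ωB97X-D/def2-TZVP//B3LYP-D3(BJ)/def2-SVP. For the step as a whole the calculation finds a -10.4 kcal/mol reaction energy in free energy (harmonic, 1 M) between the separate, relaxed molecules of the two sides at ωB97X-D/def2-TZVP//B3LYP-D3(BJ)/def2-SVP in the gas phase. For the climb, the computed profile has a barrier of 35.2 kcal/mol in free energy (harmonic, 1 M) above the reactant at its lowest located minimum at ωB97X-D/def2-TZVP//B3LYP-D3(BJ)/def2-SVP in the gas phase. The blind forecast of 40.0 kcal/mol for the barrier in free energy (harmonic, 1 M) above the reactant at its lowest located minimum at ωB97X-D/def2-TZVP//B3LYP-D3(BJ)/def2-SVP in the gas phase lies 4.8 kcal/mol over the calculated value.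

B: What of the lengths?

A: C3-C6 comes with a C3-C6 distance of 1.52 Å at the reactant end of the path and a C3-C6 distance of 1.72 Å at the transition state. The forecast of 2.25 Å for C3-C6 is 0.53 Å longer than the calculated value.

B: And the carbon-oxygen bond?

A: C5-O9 shows a C5-O9 distance of 1.44 Å at the reactant end of the path and a C5-O9 distance of 2.25 Å at the transition state. The forecast of 2.05 Å for C5-O9 is 0.20 Å shorter than the calculated value.

B: How far has each bond travelled?

A: By bond order is meant the Wiberg bond order in the IAO basis, by charge the IAO charge, at B3LYP-D3(BJ)/def2-SVP. The two breaking bonds carry a C3-C6 bond order of 0.67 at the transition state and a C5-O9 bond order of 0.24. Put as progress, C3-C6 has covered 30% of the way to its product bond order, and C5-O9 has covered 74% of the way to its product bond order. Along the path C5-O9 changes before C3-C6.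

B: And the bonds that remain?

A: The carbon chain of the coming diene carries a C3-C7 bond order of 1.23 at the transition state, a C2-C5 bond order of 1.47 and a C7-C2 bond order of 1.41. The departing carbon dioxide has an O9-C6 bond order of 1.50. Its oxygen O9 bears a charge of -0.34 e on O9 at the reactant end of the path and a charge of -0.48 e on O9 at the transition state.

B: Is this one event, and where on the path does the saddle point stand?

A: The path runs in one stage. The two breaking bonds have made 52% of their change in bond order on average at the transition state. The calculation also reports a synchronicity of 0.58 at the transition state. The blind forecast that the transition state would be central holds: the saddle point is central.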